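Let us start with what the board shows. Here is the 3-nitrophenyl member as drawn: `C/[N:9]=[CH:4]/[CH:5]=[C:8](/c1cccc([N+](=O)[O-])c1)[CH3:7]>>C[NH:9]/[CH:4]=[CH:5]\[C:8](c1cccc([N+](=O)[O-])c1)=[CH2:7]`. C8 carries the 3-nitrophenyl group and the methyl carbon C7, and it is doubly bonded to C5. C5 is joined to C4, and C4 is doubly bonded to N9, which carries a methyl group. The trimethylsilyl member, `C/[N:9]=[CH:4]/[CH:5]=[C:8](\[CH3:7])[Si](C)(C)C`, is the same molecule with a trimethylsilyl group on C8. H7 moves from C7 to N9: H7-C7 breaks and H7-N9 forms, C7-C8 and C5-C4 each rise to a double bond, and C8-C5 and C4-N9 each drop to a single bond. The one change we have made sits on C8, which keeps all its neighbours and stands next to C7, the carbon that gives up H7.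

What would we look for from the structures alone? The forecaster reasoned that the aryl ring would extend the conjugation of the reactant and that part of this stabilization would be lost at the transition state. The forecaster argued that the trimethylsilyl group would have no pi system to lose. It reasoned that the silyl reactant would start out raised in energy and that the bent transition state would relieve some of this. The forecaster thought silicon would also ease partial negative charge near C8. So the forecaster expected the trimethylsilyl member to have the lower barrier and guessed a definite gap in its favour.

The setting, unless another is named: electronic energy, ωB97M-V/def2-TZVP//B3LYP-D3(BJ)/def2-SVP, the gas phase, with a barrier measured from the reactant at its lowest located minimum. On which member comes out below the other, the blind forecast that the trimethylsilyl member would have the lower barrier does not hold: the barrier in electronic energy above the reactant at its lowest located minimum at ωB97M-V/def2-TZVP//B3LYP-D3(BJ)/def2-SVP in the gas phase for the trimethylsilyl member, 29.7 kcal/mol, is higher than that for the 3-nitrophenyl member, 27.4 kcal/mol. The blind forecast of 2.0 kcal/mol for the gap by which the trimethylsilyl member would lie below the other, both barriers taken in electronic energy above the reactant at its lowest located minimum at ωB97M-V/def2-TZVP//B3LYP-D3(BJ)/def2-SVP in the gas phase, came out 4.3 kcal/mol too large. Set side by side, the barrier in electronic energy above the reactant at its lowest located minimum at ωB97M-V/def2-TZVP//B3LYP-D3(BJ)/def2-SVP in the gas phase of the trimethylsilyl member lies 2.3 kcal/mol above that of the 3-nitrophenyl member.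

Now we turn to the two transition states. Bond orders are Wiberg bond orders in the IAO basis, at B3LYP-D3(BJ)/def2-SVP. The group stands on C8, next to C7. The bond to ask about next is H7-C7, and then H7-N9. At the transition state of the 3-nitrophenyl member, H7-C7 and H7-N9 are about equally far along, and at the transition state of the trimethylsilyl member, H7-C7 and H7-N9 are about equally far along. Along the path as a whole, the transition state is central in both members. We compare the two saddle points bond by bond: the two members are about the same in the H7-N9 distance, the H7-C7 distance, the share of its change in bond order that H7-N9 has made and the share of its change in bond order that H7-C7 has made, all at the transition state.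

We write the two products on the board, `C=C(/C=C\NC)c1cccc([N+](=O)[O-])c1` and `C=C(/C=C\NC)[Si](C)(C)C`. Setting each beside its reactant, the reaction energy in electronic energy between the reactant and the product, each at its lowest located minimum at ωB97M-V/def2-TZVP//B3LYP-D3(BJ)/def2-SVP in the gas phase for the trimethylsilyl member, 3.3 kcal/mol, is higher than that for the 3-nitrophenyl member, 1.7 kcal/mol. Finally we return to the two barriers: the barrier in electronic energy above the reactant at its lowest located minimum at B3LYP-D3(BJ)/def2-SVP in the gas phase for the trimethylsilyl member, 25.7 kcal/mol, is higher than that for the 3-nitrophenyl member, 24.2 kcal/mol.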